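Start at the reactant end, with every bond still as drawn. The molecule is `C[N:6](O)[CH2:8][N:9](C)[CH3:5]`. A methylene carbon, C8, bridges two nitrogens. N6 carries a hydroxyl group and a methyl group. N9 carries two methyl groups, and one of them is C5. The products are `C[N:9]=[CH2:8]` and `C[N:6](O)[CH3:5]`.

Reading the two sides against each other, the methyl carbon C5 changes its nitrogen. The C5-N9 bond breaks. The C5-N6 bond forms. The link between the bridge and the hydroxylamine nitrogen, C8-N6, breaks as well. C8-N9 rises to a double bond, which gives the imine. The four reacting atoms, C5, N6, C8 and N9, make a ring of four atoms at the transition state.

That leaves several things open for anyone who wants to know whether this fragmentation is a realistic route. How high is the barrier? Where on the path does the transition state lie? Does the methyl transfer go along with the cleavage at C8, or does one of them wait for the other?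

Two conventions are needed to follow the numbers. For the energies, barriers are counted from the minimum at the reactant end of the path; unless something else is named they are given in electronic energy, in the gas phase, at B3LYP-D3(BJ)/def2-SVP. For the bonds, the bond orders are of Wiberg's kind, in the IAO basis.

The place to look at the start of the stretch is the methyl group C5, with its distances to its old and its new nitrogen, and next to it the bridge bond. In the calculation, at 1% of the stretch of the path in which the bonds change the electronic energy at B3LYP-D3(BJ)/def2-SVP in the gas phase is 51.8 kcal/mol above the minimum at the reactant end of the path, with C5-N6 at 2.30 Å (bond order 0.06), C5-N9 at 1.82 Å (0.89), C8-N6 at 1.44 Å (1.00).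

The next thing to look for is the top of the path. According to the computed path, the transition state comes at 31% of the stretch of the path in which the bonds change. There the methyl carbon sits between the two nitrogens, and the bridge bond is worth a look beside it: at 31% of the stretch of the path in which the bonds change the electronic energy at B3LYP-D3(BJ)/def2-SVP in the gas phase is 85.3 kcal/mol above the minimum at the reactant end of the path, with C5-N6 at 2.00 Å (bond order 0.46), C5-N9 at 2.27 Å (0.41), C8-N6 at 1.50 Å (0.89). Seen from the bonds, judged by how far the bond changes have come, the transition state is early.

The height of the saddle point comes out as a barrier of 85.3 kcal/mol in electronic energy above the minimum at the reactant end of the path at B3LYP-D3(BJ)/def2-SVP in the gas phase. A single-point energy on the same geometry yields a barrier of 88.9 kcal/mol in electronic energy above the minimum at the reactant end of the path at ωB97M-V/def2-TZVP//B3LYP-D3(BJ)/def2-SVP in the gas phase.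

Now the question of sequence. The methyl transfer concerns C5, the cleavage concerns C8, and N6 takes part in both. Followed over the whole stretch, along the path C8-N6 lags behind C5-N6. The same comparison can be made with the old bond of the methyl group: along the path C8-N6 lags behind C5-N9. As for the overall shape, along the path the bonds change in one stage.

What remains is the product end. The things to check there are whether C5 has settled on N6, how distant it is from N9, and what is left between C8 and N6. The optimised path shows that at 100% of the stretch of the path in which the bonds change the electronic energy at B3LYP-D3(BJ)/def2-SVP in the gas phase is 25.9 kcal/mol above the minimum at the reactant end of the path, with C5-N6 at 1.44 Å (bond order 1.01), C5-N9 at 3.07 Å (0.00), C8-N6 at 2.21 Å (0.15).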